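Student: How high is the barrier for moving the methyl group from nitrogen to oxygen in `[H]/N=C(/C)[N@@H+](C)[O-]`, and what does the saddle point look like?

Tutor: Let me answer by retelling what a forecaster expected who saw only the drawn structures, and then set the calculation beside it. The forecaster thought of this as a methyl shift between two neighbouring heteroatoms. In the forecaster's view the carbon would have to bridge nitrogen and oxygen in a tight ring. The forecaster reasoned that the oxygen lone pair and the electrons of the breaking bond would have to reorganise within a very acute angle, so the barrier should be high. It reasoned that the amidine unit could take up the electron density released at nitrogen, and that the cancelling of the formal charges would pull toward the product. Both effects were expected to relieve the barrier somewhat.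

For the geometry, the forecaster pictured a roughly symmetric three-centre arrangement. The bridging carbon should then stand at stretched distances from both partners. The forming bond was expected to be slightly the longer of the two, because the forecaster thought that an exothermic step would shift the saddle point toward the reactant. The forecaster judged that the tight ring would keep the transition state central.

Now read the structures yourself. The labelled reaction is `[H]/N=[C:8](/C)[N@H+:1]([O-:3])[CH3:2]>>[H]/N=[C:8](/C)[NH:1][O:3][CH3:2]`. In the reactant, N1 carries a formal positive charge and is bonded to the methyl carbon C2, to the oxide O3, to a hydrogen and to the amidine carbon C8. In the product, both formal charges are gone and C2 sits on O3. Between the two pictures C2-O3 forms and C2-N1 breaks, while N1 and O3 are bonded on both sides. The three reacting atoms therefore make a ring of three at the saddle point.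

For that ring the calculation gives C2-O3 at 1.92 Å and C2-N1 at 1.84 Å at the transition state. To say how much bonding is there we need a definition: by bond order is meant the Wiberg bond order in the IAO basis, by charge the IAO charge, at B3LYP-D3(BJ)/def2-SVP on the data set's geometries. On that scale the calculation gives C2-O3 with a bond order of 0.40 at the transition state and C2-N1 with a bond order of 0.48. On how far each has come: C2-O3 has made 37% of its change in bond order, and C2-N1 has made 50% of its change in bond order. The calculation also gives a synchronicity of 0.85 at the transition state. The amidine link appears as N1-C8 with a bond order of 1.02 at the transition state. The charges found by the calculation are -0.54 e on O3, -0.15 e on C2 and -0.09 e on N1.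

Next the energies, with a convention: unless something else is named, an energy here is an electronic energy at B3LYP-D3/TZVP in the gas phase, and a barrier is counted from the reactant as the data set optimised it on its own. The energies are the RGD1 data set's own, at B3LYP-D3/TZVP; the set assigned the saddle point to this reaction with a trained classifier and reports no path followed from it at a DFT level; bond orders and charges are ours, at B3LYP-D3(BJ)/def2-SVP on the data set's geometries. For the climb the calculation gives a 55.5 kcal/mol barrier in electronic energy at B3LYP-D3/TZVP in the gas phase (above the reactant as the data set optimised it on its own). Between the two sides it gives a reaction energy of -18.1 kcal/mol in electronic energy at B3LYP-D3/TZVP in the gas phase (between the molecules of the two sides, each as the data set optimised it on its own). For the way back it gives a reverse barrier of 73.7 kcal/mol in electronic energy at B3LYP-D3/TZVP in the gas phase (above the product as the data set optimised it on its own).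

Now the verdicts, guess by guess. On the barrier: the blind forecast of 48.0 kcal/mol for the barrier in electronic energy at B3LYP-D3/TZVP in the gas phase (above the reactant as the data set optimised it on its own) came out 7.5 kcal/mol too low. On the forming bond: the blind forecast of 2.00 Å for C2-O3 at the transition state came out 0.08 Å too long, which counts as a hit. On the breaking bond: the forecast of 1.95 Å for C2-N1 came out 0.11 Å too long, which counts as a hit. On the look of the saddle point: the blind forecast that the transition state would be central holds: this is a central transition state.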